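`C(=O)(c1ccc(cc1)-c1nnn(c1)-c1cc(c[n:3]c1)-c1ccccc1)O.[CH2:8]([Br:9])C=C`

A: The bonds at stake are N3-C8 and C8-Br9, in `C(=O)(c1ccc(cc1)-c1nnn(c1)-c1cc(c[n:3]c1)-c1ccccc1)O.[CH2:8]([Br:9])C=C>>c1c(c[n+:3]([CH2:8]C=C)cc1-c1ccccc1)-n1cc(nn1)-c1ccc(cc1)C(O)=O.[Br-:9]`. N3-C8 forms and C8-Br9 breaks. N3 is the nitrogen of the six-membered ring in the substrate, the ring that carries a phenyl group and a triazole; C8 is the methylene carbon of the allyl bromide. In the product N3 bears a formal positive charge and Br9 is a bromide anion.

B: What class of step is that?

A: The drawing shows a displacement of halide from an alkyl halide by the ring nitrogen of a pyridine-type ring.

B: How high is its saddle point, and is there one number for it? Which kind of energy, and which zero?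

A: For the numbers, the zero is the isolated molecules, in gas-phase electronic energy, except where stated. The origin of structures and energies is OrbMol v2, a neural network potential. The saddle point stands at a barrier of 28.1 kcal/mol, in electronic energy, above the separate molecules. The path was followed from a single starting conformer.

B: That is one kind of energy. What is the next kind we can place?

A: Free energy, with low modes after Grimme.

B: What does that treatment do?

A: It gives each vibration an entropy between that of a harmonic oscillator and that of a free rotor, nearer the rotor the softer the vibration, and it leaves zero-point energy and enthalpy harmonic.

B: And the saddle point in that kind of energy?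

A: The calculation places it at a barrier of 41.9 kcal/mol, in free energy (low modes after Grimme, at 298 K and 1 atm), above the separate molecules. Free energy instead of electronic energy raises the barrier from the separated molecules by 13.8 kcal/mol.

B: Those two share one zero. What other zero is there for two partners?

A: The two partners also form a minimum with each other. The saddle point then has a barrier of 32.3 kcal/mol, in electronic energy, above the complex of both partners.

B: How far apart do the two zeros lie?

A: From the partners' complex the electronic barrier is 4.2 kcal/mol higher than from the isolated molecules.

B: And in free energy, with that same zero?

A: There the saddle point shows a barrier of 33.4 kcal/mol, in free energy, above the two partners' complex. The potential stands in for ωB97M-V in def2-TZVPD.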